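Start at the reactant end of the path and trust only what is drawn: `CO[B:6](OC)[C@H:8]1[CH:5]=[CH:2][C:9](CC#N)=[CH:4]1>>CO[B:6](OC)[C@@H:5]1[CH:8]=[CH:4][C:9](CC#N)=[CH:2]1`. As drawn, from left to right, this step is a [1,5]-sigmatropic shift of a boryl group around a cyclopentadiene ring. The two sides of this step are mirror images of one molecule, which a drawing without stereo marks does not show: the step is degenerate.

Check the drawing atom by atom. The ring has five members: C8, C5, C2, C9 and C4. Boron B6 carries two methoxy groups, and its one ring contact on the left of the arrow is C8. C8 also bears a hydrogen and is joined by single bonds to its ring neighbours C5 and C4. The drawn double bonds of the ring are C5-C2 and C9-C4. C9 bears the cyanomethyl group, and that group stays on C9 on both sides of the arrow. Now read the right side of the arrow. There B6 stands on C5, the ring neighbour of C8. B6-C5 forms and B6-C8 breaks, in the same step. C5-C2 drops to a single bond. C9-C4 drops to a single bond. C8-C4 rises to a double bond. C2-C9 rises to a double bond.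

Those are claims about a drawing, and a drawing carries no distances and no energies. Any number needs its terms: energies are given in electronic energy at B3LYP-D3(BJ)/def2-SVP in the gas phase, unless something else is named, and a barrier is counted from the minimum at the reactant end of the path. Likewise, bond orders are Wiberg bond orders in the IAO basis.

Look at B6 and at C5 and C8. How far does B6 stand from C5, and how far from C8, near the start of the stretch in which the bonds change? The point at 1% of the stretch of the path in which the bonds change has an electronic energy at B3LYP-D3(BJ)/def2-SVP in the gas phase of 2.0 kcal/mol above the minimum at the reactant end of the path, with 2.35 Å for B6-C5 (bond order 0.08), 1.62 Å for B6-C8 (0.82).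

Now the top of the path. Where along the stretch does the transition state lie? The transition state is reached at 50% of the stretch of the path in which the bonds change. How high does it stand, at each of two levels? The calculation gives a barrier of 13.3 kcal/mol at B3LYP-D3(BJ)/def2-SVP in the gas phase, in electronic energy, above the minimum at the reactant end of the path. Next to it stands a barrier of 14.2 kcal/mol at ωB97M-V/def2-TZVP//B3LYP-D3(BJ)/def2-SVP in the gas phase, in electronic energy, above the minimum at the reactant end of the path. Is this transition state early, central or late, judged by B6-C5 and B6-C8? Early or late is judged here by the bond orders: on average the two forming and breaking bonds have come 49% of their way at the transition state (early under 40%, late over 60%), which makes it central; the place on the way, in per cent of the stretch, is a second measure. The path runs in one stage.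

Back to B6 and to C5 and C8. What has become of B6-C5 and B6-C8 near the close of the stretch? The point at 99% of the stretch of the path in which the bonds change has an electronic energy at B3LYP-D3(BJ)/def2-SVP in the gas phase of 1.9 kcal/mol above the minimum at the reactant end of the path, with 1.62 Å for B6-C5 (bond order 0.82), 2.35 Å for B6-C8 (0.08). The calculation finds a reaction energy of 0.0 kcal/mol at B3LYP-D3(BJ)/def2-SVP in the gas phase, in electronic energy, between the minima at the two ends of the path.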